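Notes to self, starting from the drawing: `C1CC1[N+:6](=[CH2:1])[O-:5].C[C:9](C)=[CH2:7]>>C[C:9]1(C)[O:5][N:6](C2CC2)[CH2:1][CH2:7]1`. In `C1CC1[N+:6](=[CH2:1])[O-:5]`, N6 carries a formal plus charge and O5 a formal minus charge. C1 is a methylene end, double-bonded to N6, and a cyclopropyl ring sits on N6, so that ring stands next to both reacting ends, C1 and O5. In `C[C:9](C)=[CH2:7]`, C7 is the methylene end of the double bond and C9 holds two methyl groups.

Reading across the arrow, C1-C7 forms and joins the two methylene ends. O5-C9 forms and puts the oxygen on the carbon with the two methyl groups. C1-N6 drops to a single bond. C7-C9 drops to a single bond. The product `C[C:9]1(C)[CH2:7][CH2:1][N:6](C2CC2)[O:5]1` has a five-membered ring of O5, N6, C1, C7 and C9, with the cyclopropyl ring on N6 and both methyl groups on C9.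

As drawn, from left to right, this step is a 1,3-dipolar cycloaddition of a nitrone to an alkene.

At the saddle point the reacting atoms form a ring of five atoms. That saddle point and the minima on both sides were optimised at B3LYP-D3(BJ)/def2-SVP, and every other level here is a single point on those structures. Open questions: how high is the barrier at the level of the geometry, what is the reaction energy there, and how far do both numbers differ from level to level?

The setting, unless another is named: electronic energy, B3LYP-D3(BJ)/def2-SVP, the gas phase, with a barrier measured from the separated molecules. For the saddle point, the calculation finds a barrier of 11.2 kcal/mol at B3LYP-D3(BJ)/def2-SVP in the gas phase, in electronic energy, above the separated molecules. The step as a whole comes with a -32.7 kcal/mol reaction energy at B3LYP-D3(BJ)/def2-SVP in the gas phase, in electronic energy, between the separate, relaxed molecules of the two sides.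

Next comes another functional on the same basis set. What does the barrier come to there? A single point on those geometries puts it as a barrier of 10.4 kcal/mol at PBE0-D3(BJ)/def2-SVP//B3LYP-D3(BJ)/def2-SVP in the gas phase, in electronic energy, above the separated molecules. For the whole step there is a -39.8 kcal/mol reaction energy at PBE0-D3(BJ)/def2-SVP//B3LYP-D3(BJ)/def2-SVP in the gas phase, in electronic energy, between the separate, relaxed molecules of the two sides. In electronic energy in the gas phase, the change from B3LYP-D3(BJ)/def2-SVP to PBE0-D3(BJ)/def2-SVP//B3LYP-D3(BJ)/def2-SVP moves the barrier, counted from the separated molecules, by 0.8 kcal/mol: the two values count as about the same.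

Now a pair of levels that share a functional and differ in basis set. Take the first of the pair. Its single point on those geometries has a barrier of 13.2 kcal/mol at M06-2X/6-31G(d)//B3LYP-D3(BJ)/def2-SVP in the gas phase, in electronic energy, above the separated molecules. The two sides of the step are linked by a -42.2 kcal/mol reaction energy at M06-2X/6-31G(d)//B3LYP-D3(BJ)/def2-SVP in the gas phase, in electronic energy, between the separate, relaxed molecules of the two sides. In electronic energy in the gas phase, the change from B3LYP-D3(BJ)/def2-SVP to M06-2X/6-31G(d)//B3LYP-D3(BJ)/def2-SVP raises the barrier, counted from the separated molecules, by 2.0 kcal/mol.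

And the second of the pair? Here the saddle point comes with a barrier of 17.0 kcal/mol at M06-2X/def2-TZVP//B3LYP-D3(BJ)/def2-SVP in the gas phase, in electronic energy, above the separated molecules. The step as drawn has a -35.1 kcal/mol reaction energy at M06-2X/def2-TZVP//B3LYP-D3(BJ)/def2-SVP in the gas phase, in electronic energy, between the separate, relaxed molecules of the two sides. In electronic energy in the gas phase, the change from B3LYP-D3(BJ)/def2-SVP to M06-2X/def2-TZVP//B3LYP-D3(BJ)/def2-SVP raises the barrier, counted from the separated molecules, by 5.8 kcal/mol.

One level is left, with a different functional and a different basis set again. What are its two numbers for this step? On the same geometries the calculation yields a barrier of 15.5 kcal/mol at ωB97X-D/6-311+G(d,p)//B3LYP-D3(BJ)/def2-SVP in the gas phase, in electronic energy, above the separated molecules. Alongside it stands a -35.6 kcal/mol reaction energy at ωB97X-D/6-311+G(d,p)//B3LYP-D3(BJ)/def2-SVP in the gas phase, in electronic energy, between the separate, relaxed molecules of the two sides. In electronic energy in the gas phase, the change from B3LYP-D3(BJ)/def2-SVP to ωB97X-D/6-311+G(d,p)//B3LYP-D3(BJ)/def2-SVP raises the barrier, counted from the separated molecules, by 4.3 kcal/mol.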